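The forecaster could see the structures and which bonds change, and it could see no number of any calculation. The reaction before it is this: `c1c2ccccc2/c(=N\NC(/C=C/c2ccc(cc2)OCC)=O)[nH][n:9]1.[CH3:4][Cl:5]>>N(=c1/c2ccccc2c[n+:9]([nH]1)[CH3:4])/NC(/C=C/c1ccc(OCC)cc1)=O.[Cl-:5]`.

What happens here is an SN2 attack on an alkyl halide by a pyridine-type nitrogen.

In the substrate, N9 is a neutral ring nitrogen beside a ring nitrogen that bears a hydrogen. The side chain ends in a benzene ring with an ethoxy group. N9-C4 forms and C4-Cl5 breaks. In the product, N9 carries a formal positive charge and Cl5 is chloride.

What should the barrier be? The forecaster pictured N9 using its in-plane lone pair to attack C4 from the back. It expected chloride to leave through a roughly collinear arrangement. It reasoned that two neutral partners becoming a separated cation and anion should be costly. The forecaster also thought that the neighbouring ring nitrogen-hydrogen group should raise the donor ability of N9, but this is probably mistaken, as that group's inductive pull tends to lower it. It argued that the fused rings and the cinnamoyl arm should delocalise the developing positive charge, but it was mistaken about the cinnamoyl group, which cannot take up that charge by resonance. The forecaster thought that the acidic nitrogen-hydrogen groups might attract chloride, but it expected that help to be small at the transition state. It concluded that the barrier should lie a little below that of pyridine with chloromethane.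

How long should the two changing bonds be at the transition state? The forecaster expected C4-Cl5 to be clearly stretched there. In line with its earlier premises, it judged N9 to be a good nucleophile, and it expected N9-C4 to stay clearly longer than its final length.

Now the calculation.

A neural network potential named OrbMol v2 gave the energies and geometries. Energies are gas-phase electronic energy, counted from the partners' complex, where nothing else is named.

How large is the barrier, then? In the calculation the step has a 38.4 kcal/mol barrier. The blind forecast of 24.0 kcal/mol for the barrier came out 14.4 kcal/mol too low. The path began from a single starting conformer.

How much bonding do the two changing bonds show at the transition state? Charges and Wiberg bond orders come from GFN2-xTB. The saddle point shows an N9-C4 bond order of 0.46 at the saddle and a C4-Cl5 bond order of 0.46.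

What of the lengths, beginning with the new bond? The product has an N9-C4 length of 1.49 Å at the path's end, and the saddle point has N9-C4 at 1.84 Å in the transition state. The guess of 1.98 Å for N9-C4 ended up 0.14 Å too long.

And the bond to chlorine? The reactant has a C4-Cl5 distance of 1.79 Å at the path's start, and the saddle point has C4-Cl5 at 2.37 Å in the transition state. The forecast of 2.33 Å for C4-Cl5 came out 0.04 Å too short. The potential imitates ωB97M-V in def2-TZVPD.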